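The groups at the reacting atoms can be read from the reaction as drawn, `CCCC(C)(C)[C:5]#[CH:6].Cl[B:1](Cl)[Cl:9]>>CCCC(C)(C)/[C:5](=[CH:6]/[Cl:9])[B:1](Cl)Cl`. The alkyne partner is `[CH:6]#[C:5]C(C)(C)CCC`, and its triple bond joins C5 and C6 at the end of the carbon chain. C6 is the terminal carbon and carries one hydrogen atom besides its bond to C5. C5 carries no hydrogen atom: its one substituent is a quaternary carbon, and that carbon bears two methyl groups and a propyl chain. The other partner, `Cl[B:1](Cl)[Cl:9]`, is boron trichloride: B1 carries three chlorine atoms and nothing else, one of them labelled Cl9 and two unlabelled.

The step drawn here, read from left to right, is a haloboration of an alkyne, boron and the halogen adding to one side over four centres.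

The four centres here are C5, C6, B1 and Cl9. Two bonds form. C5-B1 is a new bond between the substituted alkyne carbon and boron, and C6-Cl9 is a new bond between the terminal carbon and the chlorine atom that boron gives up. One bond breaks: B1-Cl9 is lost from the boron partner. C5-C6 drops from a triple to a double bond. All of this is drawn as one step, and the two partners become one molecule, the product `CCCC(C)(C)/[C:5](=[CH:6]/[Cl:9])[B:1](Cl)Cl`. In that product C5 has three neighbours: the quaternary carbon, B1 and C6. C6 also has three neighbours: C5, Cl9 and its hydrogen atom. B1 keeps the two unlabelled chlorine atoms and has C5 as its third neighbour. The double bond as drawn has Cl9 on the same side as B1, and the quaternary carbon stands opposite Cl9. The two methyl groups and the propyl chain stay as they were on the quaternary carbon, which remains bonded to C5. At the end of the step, then, the alkyne carbon beside the quaternary carbon bears boron, and the carbon that bears hydrogen also bears chlorine.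

Energies are electronic, at B3LYP-D3(BJ)/def2-SVP in the gas phase, counted from the complex of the two partners; how far a bond has come means the share made of its change in Wiberg bond order between the path's two ends. 19.8 kcal/mol up to the saddle point, -10.9 kcal/mol from end to end of the path. The saddle point has C5-B1 at 1.70 Å (bond order 0.66), C6-Cl9 at 2.43 Å (bond order 0.25) and B1-Cl9 at 1.93 Å (bond order 0.81). At the saddle point the three forming and breaking bonds have come 42% of their way on the mean; its class, 35 steps computed alike, has a median of 41%, with eight of ten from 36% to 46%: this step lies inside that span. Cut in two at their median reaction energy, -12.2 kcal/mol, these steps part so: the more downhill half has its saddle points at a median of 40%, the other half at 43%: in this class the bonds have come less far at the saddle points of the more downhill steps; this step is of the less downhill half. The 167 classes computed alike, cut in three by their median reaction energies: in the most downhill third (-107.9 kcal/mol to -35.0 kcal/mol) the classes' saddle points lie at a median of 26%, in the middle third at 39%, in the third at the uphill end (-7.8 kcal/mol to +38.4 kcal/mol) at 51%; this step's class, at -12.2 kcal/mol, is of the middle third; for related steps textbooks know this direction, the more downhill the earlier the saddle point, as the Hammond postulate. In this step's class the bonds have come within 5 points of the class's median in eight of ten or more of the steps: so much to allow for on a next step of the class; less far the more downhill that next step is.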